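The question is how high the barrier of `COC(OC)[C:7](/[CH:2]=[CH:8]\[CH:6]=[CH2:9])=[CH2:3]>>COC(OC)[C:7]1=[CH:2][CH:8]=[CH:6][CH2:9][CH2:3]1` stands, how long C9-C3 is at the transition state, and where along the path that transition state lies.

The forecaster could see the structures, the bonds that change, the level and the medium, and it could see no number of the calculation. The structures can be read as follows. The reactant `[CH2:9]=[CH:6]/[CH:8]=[CH:2]\[C:7](=[CH2:3])C(OC)OC` is an open chain of six carbons, in the order C3, C7, C2, C8, C6, C9, with C3 and C9 as its two methylene ends. Three double bonds alternate along this chain: C7-C3, C8-C2 and C9-C6. The dimethoxymethyl group stands on C7. The drawn product is `COC(OC)[C:7]1=[CH:2][CH:8]=[CH:6][CH2:9][CH2:3]1`, which holds a ring of six carbons. C9-C3 forms. In the drawing, C7-C3, C8-C2 and C9-C6 each drop to a single bond, and C2-C7 and C6-C8 each rise to a double bond. As drawn, from left to right, this step is a 6 pi electrocyclic ring closure.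

The forecaster reasoned that the dimethoxymethyl group would have no strong conjugative effect on the chain. It expected a barrier close to that of the parent triene without this group. The forecaster assumed that the lowest reactant minimum would be an extended conformer. It reasoned that the cost of reaching the coiled conformer would be folded into the barrier and would push it up. For C9-C3, the forecaster expected a partly formed bond at the transition state, between the separated ends of the chain and a normal single bond. The forecaster judged the closure to be exothermic and the transition structure to be delocalized. It concluded that neither a reactant-like nor a product-like geometry should dominate and that the transition state should be central.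

The calculation now takes up these questions in turn. Unless the sentence names something else, read every energy as electronic energy at ωB97M-V/def2-TZVP on geometries from B3LYP-D3(BJ)/def2-SVP in the gas phase and every barrier as measured from the reactant at its lowest located minimum. The saddle point has a single imaginary frequency of 540i cm-1. On the height of that saddle point, one set of structures, the saddle point and the minima on both sides as optimised at B3LYP-D3(BJ)/def2-SVP, gives a barrier in electronic energy above the reactant at its lowest located minimum in the gas phase of 22.9 kcal/mol at B3LYP-D3(BJ)/def2-SVP, 23.8 kcal/mol at B3LYP-D3(BJ)/def2-TZVP, 24.8 kcal/mol at M06-2X/def2-TZVP, 21.2 kcal/mol at PBE0-D3(BJ)/def2-SVP and 24.9 kcal/mol at ωB97M-V/def2-TZVP. The blind forecast of 31.0 kcal/mol for the barrier in electronic energy above the reactant at its lowest located minimum at ωB97M-V/def2-TZVP//B3LYP-D3(BJ)/def2-SVP in the gas phase turned out 6.1 kcal/mol too high. The surrounding medium comes next: going from the gas phase to the SMD (solvation model based on density) continuum model of acetonitrile at B3LYP-D3(BJ)/def2-SVP, in electronic energy, moves the barrier, counted from the reactant at its lowest located minimum, by 0.2 kcal/mol: the two values count as about the same. For the other medium, going from the gas phase to the SMD (solvation model based on density) continuum model of toluene at B3LYP-D3(BJ)/def2-SVP, in electronic energy, moves the barrier, counted from the reactant at its lowest located minimum, by 0.3 kcal/mol: the two values count as about the same. The step as a whole carries a -24.5 kcal/mol reaction energy at ωB97M-V/def2-TZVP//B3LYP-D3(BJ)/def2-SVP in the gas phase, in electronic energy, between the reactant and the product, each at its lowest located minimum.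

The geometry comes next. The closed ring has C9-C3 at 1.53 Å at the product end of the path. The optimised saddle point has C9-C3 at 2.26 Å at the transition state. The forecast of 2.22 Å for C9-C3 turned out 0.04 Å too short, which counts as a hit.

How far the bonds have come is the remaining question. By bond order is meant the Wiberg bond order in the IAO basis, by charge the IAO charge, at B3LYP-D3(BJ)/def2-SVP. One end of the new bond carries a charge of -0.28 e on C9 at the reactant end of the path, beside a charge of -0.27 e on C9 at the transition state. The other end carries a charge of -0.28 e on C3 at the reactant end of the path, beside a charge of -0.26 e on C3 at the transition state. The new bond itself shows a C9-C3 bond order of 0.43, and C9-C3 has covered 41% of the way to its product bond order. The three bonds drawn double in the reactant stand at a C9-C6 bond order of 1.48, a C8-C2 bond order of 1.44 and a C7-C3 bond order of 1.45. Beside these stand a C6-C8 bond order of 1.42 and a C2-C7 bond order of 1.39. Along the path the bonds change in one stage. The blind forecast that the transition state would be central holds: the saddle point is central.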